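`C[N+:3](=[CH2:5])[N-:8]C(=O)C(F)(F)F.CCC[CH:7]=[CH2:9]>>CCC[C@H:7]1[N:8](C(=O)C(F)(F)F)[N:3](C)[CH2:5][CH2:9]1`

`C[N+:3](=[CH2:5])[N-:8]C(=O)C(F)(F)F.C1CC1[CH:7]=[CH2:9]>>C[N:3]1[CH2:5][CH2:9][C@H:7](C2CC2)[N:8]1C(=O)C(F)(F)F`

Each of the two reactions drawn here, read from left to right, is a 1,3-dipolar cycloaddition of an azomethine imine to an alkene.

The azomethine imine is the same in the propyl member and the cyclopropyl member. Its reacting unit is the three-atom chain C5, N3 and N8. C5 is a methylene end joined to N3 by a double bond, N3 carries a methyl group and the positive charge, and N8 carries the negative charge and a trifluoroacetyl group. The alkene has the same working end in both members: a terminal double bond, with C9 as its methylene end and C7 as the carbon that bears the substituent.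

Two new bonds form in both members. C5-C9 joins the two methylene ends, and N8-C7 joins the negatively charged nitrogen to the substituted alkene carbon. No bond breaks outright: C5-N3 drops to a single bond, and C9-C7 drops to a single bond.

The one change between the members is the group on C7. In the propyl member it is an open chain of three carbons. In the cyclopropyl member it is a three-membered carbon ring attached through one of its carbons. Either group sits directly on an atom that gains a bond, and each comes through intact.

Each product is a neutral five-membered ring of three carbons and two adjacent nitrogens. The ring runs N3, C5, C9, C7, N8. The methyl group stays on N3, the trifluoroacetyl group on N8, and the propyl or cyclopropyl group on C7, which is drawn as a stereocentre.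

The numbers compared are electronic energies in the gas phase; which barrier is the lower is said only for gaps over 1.0 kcal/mol; the energies at both levels rest on the geometries optimised at B3LYP-D3(BJ)/def2-SVP; a barrier means, for both members, the height above the separated molecules.

At M06-2X/def2-TZVP the calculation gives 10.5 kcal/mol for the propyl member and 8.6 kcal/mol for the cyclopropyl member; the cyclopropyl member's is the lower by 1.9 kcal/mol.

For the propyl member the barrier at ωB97M-V/def2-TZVP is 9.7 kcal/mol, for the cyclopropyl member it is 8.2 kcal/mol, a gap of 1.5 kcal/mol with the cyclopropyl member as the lower.

Set against M06-2X/def2-TZVP, ωB97M-V/def2-TZVP moves the propyl member's barrier by -0.8 kcal/mol and the cyclopropyl member's by -0.4 kcal/mol; the gap between the two, counted as the cyclopropyl member's barrier less the propyl member's, changes from -1.9 kcal/mol to -1.5 kcal/mol, by 0.4 kcal/mol.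

Taking the counted pairs of the class together, 242 pairs of 267 reactions, a barrier's move has a median size of 0.7 kcal/mol, a gap's move one of 0.2 kcal/mol, and eight of ten gaps move by no more than 0.4 kcal/mol; of the 189 pairs with a called gap at M06-2X/def2-TZVP the order is the same at ωB97M-V/def2-TZVP for 182, the other way round for none and too close to call for 7; this pair is one of those counted.

Should a further pair of this class come up, the gap at ωB97M-V/def2-TZVP is estimated as the gap at M06-2X/def2-TZVP, plus or minus 0.4 kcal/mol in eight cases of ten; a barrier by itself moves by 0.7 kcal/mol in the median, at least twice as far as a gap (0.2 kcal/mol); these numbers leave aside how near either level comes to the truth.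

Worked on this pair: a move of 0.4 kcal/mol, within the allowance of 0.4 kcal/mol; and the order stands: the lower barrier is the cyclopropyl member's at M06-2X/def2-TZVP and at ωB97M-V/def2-TZVP.

How often such an estimate holds was counted on some computed cases of the class; for further cases it may hold less often.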